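The groups on the reacting atoms can be read directly from the drawn reaction, `c1(cc(c(OCc2nc(C)c(nc2C)C)cc1)/[CH:8]=[CH:2]/C(OCC)=O)Cl.[cH:3]1[cH:5][cH:1][cH:6]o1>>c1(Cl)cc([C@@H:8]2[C@H:2]([C@@H:3]3[CH:5]=[CH:1][C@H:6]2O3)C(OCC)=O)c(cc1)OCc1nc(C)c(nc1C)C`. On the alkene, C2 carries the ethyl ester group and C8 carries the aryl ring. That ring bears a chlorine and, next to its point of attachment, an ether oxygen. The oxygen links through a methylene group to a second ring with two nitrogens and three methyl groups. In the furan, C6 and C3 are bonded to the ring oxygen, and C1 and C5 lie between them.

The reaction is a Diels-Alder reaction.

C8-C6 and C2-C3 form. C2-C8, C6-C1 and C5-C3 each drop to a single bond, and C1-C5 rises to a double bond. In the product, the ring oxygen bridges C6 and C3.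

The forecaster saw the drawings, the changing bonds, the method and what was asked, but no number. From the structures, the furan should be a reluctant partner, since it would give up its ring stabilisation. The forecaster reasoned that a single ester group would activate the alkene only weakly. It reasoned that conjugation with the aryl ring would dull the alkene further. The forecaster argued that contact with the large side arm should offset part of the cost. The forecaster concluded that these terms would combine in one figure for the barrier.

The forecaster reasoned that the ester group would make C8 the electrophilic end, since charge developing at C2 would be stabilised as an enolate. It expected C6 to bond to C8 ahead of the other pair. The forecaster thought that the aryl group would partly counteract this polarisation. C2-C3 should be the longer of the two distances at the saddle point.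

What do the forming bonds look like at the transition state? C8-C6 at the transition state, 2.08 Å, and C2-C3, 2.10 Å, are about the same. The blind guess of 2.10 Å for C8-C6 at the saddle point lay 0.02 Å too long. At the other forming bond, the forecast of 2.30 Å for C2-C3 came out 0.20 Å too long.

GFN2-xTB supplied both the charges and the Wiberg bond orders. The calculation assigns the forming bonds a C8-C6 bond order of 0.39 at the saddle and a C2-C3 bond order of 0.37. The alkene unit shows a C2-C8 bond order of 1.39. The furan ring has a C6-C1 bond order of 1.28, a C1-C5 bond order of 1.57 and a C5-C3 bond order of 1.29.

How high is this step?

OrbMol v2 (a neural network potential) yielded energies and structures. The potential aims to copy ωB97M-V with def2-TZVPD. A small network taught on related steps at the potential's target DFT level corrected geometries and energies alike. For the energies, the measure is gas-phase electronic energy, from the separated molecules. The calculation gives a 20.1 kcal/mol barrier. The blind forecast of 20.0 kcal/mol for the barrier ended up 0.1 kcal/mol too low. On the product side stands an energy change of -11.5 kcal/mol between the separated, relaxed molecules of the two sides. The barrier rests on a single initial conformer. The carbonyl group on the alkene lies away from the diene (exo), and the other approach is not told here.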